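Which bonds change in the step `N#C[C:5]#[N+:3][O-:2].C[C:4]1=[CH:8]CCCC1=O>>C[C@:4]12C(=O)CCC[C@H:8]1[O:2][N:3]=[C:5]2C#N`, and how high is its barrier?

The ring of atoms in which the bonds change has five members at the saddle point: C5, N3 and O2 from the nitrile oxide, C4 and C8 from the enone. The nitrile oxide `N#C[C:5]#[N+:3][O-:2]` supplies three atoms in a row. C5 is triple-bonded to N3, and N3 is singly bonded to O2. N3 bears a formal plus charge and O2 a formal minus charge. C5 also carries a cyano group, which stands outside the ring of reacting atoms. The enone `C[C:4]1=[CH:8]CCCC1=O` supplies two atoms, those of the C4-C8 double bond in its six-membered ring. C4 bears a methyl group and is joined to the ketone carbon of that ring. C8 bears one hydrogen and is joined to a methylene group.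

Reading across the arrow, two bonds form in the same step: C5-C4 and O2-C8. The drawing pairs C5 with the methyl-bearing C4 and pairs O2 with C8. C4-C8 drops to a single bond and remains part of the six-membered ring. C5-N3 drops to a double bond. The product as drawn carries no formal charges. C4 now has four carbon neighbours: the methyl carbon, the ketone carbon, C8 and C5. C8 has kept its hydrogen and now holds O2. The ketone and the cyano group are drawn the same on both sides of the arrow. The product has two rings: the six-membered ring shares the C4-C8 bond with a second ring that holds C5, N3 and O2. C4 and C8 are both stereocentres as drawn.

Each number in a solvent rests on single points at the gas-phase geometries, in electronic energy at B3LYP-D3(BJ)/def2-SVP, and is set against the gas phase; the barrier is counted from the complex of the two partners; up to 0.5 kcal/mol counts as about the same.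

For this step the calculation finds a barrier of 15.8 kcal/mol in the gas phase.

With the conductor-like model, acetonitrile lowers the barrier by 1.8 kcal/mol; toluene lowers it by 0.9 kcal/mol.

With SMD, acetonitrile lowers the barrier by 1.4 kcal/mol; toluene raises it by 0.3 kcal/mol: the second counts as about the same as in the gas phase.

The two continuum models part most for toluene: SMD gives a barrier 1.2 kcal/mol higher than the conductor-like model.

Charges are IAO charges.

The labelled atoms are C5, N3 and O2 of the nitrile oxide and C4 and C8 of the enone, and at them C5-C4 and O2-C8 form, C4-C8 drops to a single bond and C5-N3 drops to a double bond.

At the transition state the labelled atoms bear 0.18 e less charge, signs aside, than at the reactant end of the path.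

Of every 100 steps computed alike whose labelled atoms bear over 0.10 e less charge, signs aside, at the transition state, acetonitrile in the conductor-like model lowers the barrier in 31, leaves it about the same in 36 and raises it in 33: this step is one of the 31 with the lower barrier; in SMD acetonitrile lowers this step's barrier.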